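The starting structure, `C[C@@H:5]1[C:2](=O)[CH:6]=[C:7]1c1cccc(C(F)(F)F)c1`, is a four-membered ring with a ketone and one ring double bond. C2 is the carbonyl carbon of that ring. Next to it stands C5, which carries a methyl group and a hydrogen and is the stereocentre of the molecule. On the other side of C2 stands C6, which carries a hydrogen and shares the ring double bond with C7. C7 closes the ring by its bond to C5 and carries an aryl ring with a trifluoromethyl group in the meta position. The full reaction is `C[C@@H:5]1[C:2](=O)[CH:6]=[C:7]1c1cccc(C(F)(F)F)c1>>C/[CH:5]=[C:7](/c1cccc(C(F)(F)F)c1)[CH:6]=[C:2]=O`. The step drawn here, read from left to right, is an electrocyclic ring opening of a cyclobutenone to a vinylketene.

A comparison of the two sides of the arrow gives the changes as drawn. C2-C5 breaks, and the ring opens with it. C2-C6 rises to a double bond, and C2 ends up doubly bonded to both its oxygen and C6. C7-C5 rises to a double bond, C6-C7 drops to a single bond, and C5 ceases to be a stereocentre. The methyl group, the hydrogens and the aryl ring stay on the carbons that carried them.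

What the drawing leaves open is the path between the two structures. Throughout, barriers are counted from the minimum at the reactant end of the path; unless something else is named they are given in electronic energy, in the gas phase, at B3LYP-D3(BJ)/def2-SVP. Likewise, bond orders are Wiberg bond orders in the IAO basis. The bond to follow along the path is C2-C5, the ring bond between the carbonyl carbon and the carbon with the methyl group. In the calculation, 3% into the stretch of the path in which the bonds change, the electronic energy at B3LYP-D3(BJ)/def2-SVP in the gas phase stands at 10.7 kcal/mol above the minimum at the reactant end of the path; C2-C5 is 1.66 Å long (bond order 0.85). Where on the path does this bond reach the middle of its change? C2-C5 is half changed at 47% of the stretch of the path in which the bonds change. Where does the transition state lie? The transition state comes at 53% of that stretch. And how far has the bond change come at that saddle point? Judged by how far the bond change has come at the transition state, 58% (under 40% early, over 60% late), the transition state is central; the per cent of the stretch says where it lies on the way, which is another measure. In this calculation, along the path the bonds change in one stage. How high is the barrier that the ring has to pass? The climb comes out as a 28.4 kcal/mol barrier in electronic energy above the minimum at the reactant end of the path at B3LYP-D3(BJ)/def2-SVP in the gas phase, and a second level of theory gives a 31.2 kcal/mol barrier in electronic energy above the minimum at the reactant end of the path at ωB97M-V/def2-TZVP//B3LYP-D3(BJ)/def2-SVP in the gas phase.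

On the far side of the transition state the bond to look at is once more C2-C5, now between the ketene carbon C2 and the alkene carbon C5. Then, 93% into the stretch of the path in which the bonds change, the electronic energy at B3LYP-D3(BJ)/def2-SVP in the gas phase stands at 17.7 kcal/mol above the minimum at the reactant end of the path; C2-C5 is 2.47 Å long (bond order 0.11). The point at 93% of that stretch is not the path's end: its energy stands 17.5 kcal/mol above the minimum at the product end of the path. The step has a reaction energy of 0.2 kcal/mol in electronic energy between the minima at the two ends of the path at B3LYP-D3(BJ)/def2-SVP in the gas phase.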